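Let us begin with what the forecaster has in front of it: the structures, the bonds that change, the level and the medium, and no number of any kind from the calculation. We put the same thing on the board: `[O-:9][C@](OCC(F)(F)F)([NH2+:4]CCC)[C@@H](N[C@@H](C(=O)Nc1nc(-c2c(C)n(c(c2)C)C)cs1)N)CC(C)C.c1cc[c:6]([nH:1]c1)=[O:8]>>CC(C[C@@H]([C@](OCC(F)(F)F)([OH:9])[NH:4]CCC)N[C@@H](C(=O)Nc1scc(-c2c(n(c(c2)C)C)C)n1)N)C.[c:6]1([n:1]cccc1)[OH:8]`. The change drawn is a proton relay via 2-pyridone that turns a zwitterionic tetrahedral adduct into the neutral one.

Let us read the drawing slowly. In the substrate N4 carries H4 and a formal positive charge, O9 carries a formal negative charge, and both atoms sit on one carbon. In the pyridone, a ring of six atoms, N1 carries H1 and C6 carries O8. Two bonds form, O9-H1 and H4-O8, and two break, N4-H4 and N1-H1. In the product O8-C6 drops to a single bond.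

What can anyone make of the energy from this alone? The forecaster reasoned that charge separation across a single carbon should be very costly in gas phase. It thought that neutralising those charges should release a great deal of energy, even after the pyridone pays for its change of tautomer. The forecaster concluded that so strongly exergonic a step should have a low barrier.

And the look of the transition state? The forecaster judged the alkoxide to be the strongest driver. It reasoned that H1 should leave N1 first, and that N1-H1 should be clearly stretched at the saddle point. It argued that O8 should turn basic only as the ring takes on anionic character. H4 should therefore come a little behind H1, and H4-O8 should stay clearly longer than a normal hydroxyl bond.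

Now we turn to the calculation. Behind both geometries and energies stands OrbMol v2, which is a neural network potential. For the energies, barriers count from the reactant-side minimum, in gas-phase free energy (298 K and 1 atm, Grimme's treatment of low modes); at the reactant end the molecules form a single complex.

How high is the climb? The calculation shows a 1.2 kcal/mol barrier. The blind guess of 3.0 kcal/mol for the barrier proved 1.8 kcal/mol too high. The step comes with a reaction energy of -2.6 kcal/mol between the two end minima, the products staying together as one complex. At this level, and between these minima, the step releases less energy than the forecaster expected. The barrier counts from a single conformer and arrangement of the partners, and a lower one is not ruled out.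

Let us set the pictures side by side, bond by bond. On the reactant side we read N4-H4 measuring 1.05 Å at the path's start and N1-H1 measuring 1.04 Å at the reactant end. On the product side, the two bonds that form appear as O9-H1 measuring 1.00 Å at the product end of the path and H4-O8 measuring 0.99 Å at the end of the path.

Now the saddle point, beginning with the proton on the pyridone. The optimised structure shows N1-H1 measuring 1.11 Å at the saddle point, and the guess of 1.30 Å for N1-H1 turned out 0.19 Å too long. N1-H1 at the transition state, 1.11 Å, is shorter than N4-H4, 1.34 Å.

For how far each bond has changed, bond orders are of Wiberg's kind, from GFN2-xTB. The two bonds that break, with the ring's carbon-oxygen bond beside them, come to an N1-H1 bond order of 0.67 at the saddle point, an N4-H4 bond order of 0.37 and an O8-C6 bond order of 1.31.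

That leaves the two bonds that form. The one to O9 comes with an O9-H1 length of 1.43 Å in the transition state and an O9-H1 bond order of 0.22. The other, on O8, carries an H4-O8 bond order of 0.50. In the computed geometry we find H4-O8 of length 1.16 Å in the transition state. The forecast of 1.35 Å for H4-O8 turned out 0.19 Å too long. The guess that H1 would move first did not hold: at the saddle point H4 is ahead of H1. The potential stands in for ωB97M-V with def2-TZVPD. To agree with DFT on steps of this kind, the energy of the saddle point was lowered by three tenths of a kcal/mol.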